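The forecaster could see the drawn structures and the bonds that change, and it could see no number of the calculation. What can be read from that much? The reaction as drawn is `C[CH:3](N)O.C[N:4]=[N+:2]=[CH-:8]>>C[NH:4]/[N:2]=[CH:8]\[C:3](C)(N)O`. Partner A is `[CH-:8]=[N+:2]=[N:4]C`, which bears N2, N4 and C8, and partner B is `C[CH:3](N)O`, which bears H3 and C3. In partner B, C3 bears a methyl group, an amino group, a hydroxyl group and H3. In partner A, N2 stands between C8 and N4, and N4 carries a methyl group. On the way to the product C3-H3 breaks, N4-H3 forms and C3-C8 forms. The reacting atoms C3, H3, N4, N2 and C8 make up a ring of five atoms.

None of this gives a height or a distance, so the forecaster had to reason. The forecaster reasoned that C8 would be the nucleophilic end of the dipole and N4 the basic end. It reasoned that the amino and hydroxyl groups should make C3 a good hydride-like donor. The forecaster expected positive charge to build at C3 as H3 departed toward N4, and that charge should invite C8 to bond to C3. The forecaster argued that a carbon-hydrogen bond must break in a five-membered cycle, which should push the barrier up, while the donor groups and the reactive dipole should bring it down. The forecaster reasoned that the hydrogen transfer should be the more advanced event, since loosening the carbon-hydrogen bond would unmask the electrophilic carbon. It expected N4-H3 to be well on its way and C3-C8 to be still long. The forecaster concluded that one advanced motion and one moderate motion should give a central transition state.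

Now to the calculation, one question at a time. Is there a stop on the way? The path runs in one stage, through a saddle point with a single imaginary frequency of 1311i cm-1. What moves in that mode? C3-H3 makes up 53% of the stretching of the three forming and breaking bonds in the imaginary mode, N4-H3 makes up 47% of the stretching of the three forming and breaking bonds in the imaginary mode and C3-C8 makes up 0% of the stretching of the three forming and breaking bonds in the imaginary mode.

Next, where do the atoms stand at the saddle point? For the bond that breaks, the path offers C3-H3 measuring 1.11 Å at the reactant end of the path and C3-H3 measuring 1.43 Å at the transition state. The new bond to H3 has N4-H3 measuring 1.23 Å. The forecast of 1.40 Å for N4-H3 is 0.17 Å longer than the calculated value. And the new carbon-carbon bond? The optimised structure holds C3-C8 measuring 2.68 Å. The forecast of 2.25 Å for C3-C8 is 0.43 Å shorter than the calculated value.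

A length leaves open how much bond is present, and that has to be known next. Charges are IAO charges and bond orders are Wiberg bond orders in the IAO basis, at B3LYP-D3(BJ)/def2-SVP. The saddle point carries a bond order of 0.50 for N4-H3 at the transition state, a bond order of 0.41 for C3-H3 and a bond order of 0.28 for C3-C8. How far has each bond come? N4-H3 stands at 60% of its change in bond order, C3-H3 stands at 56% of its change in bond order and C3-C8 stands at 29% of its change in bond order. Read as one event, the three forming and breaking bonds have made 48% of their change in bond order on average. The blind forecast that the transition state would be central holds: this is a central transition state.

Which pair of frontier orbitals stands closer in energy? The gap from the HOMO of partner B to the LUMO of partner A at B3LYP-D3(BJ)/def2-SVP, 6.0 eV, is smaller than the gap from the HOMO of partner A to the LUMO of partner B at B3LYP-D3(BJ)/def2-SVP, 7.4 eV.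

What remains is the height of the climb, and its terms have to be fixed before any figure means anything. Barriers are counted from the separated molecules; unless something else is named they are given in electronic energy, in the gas phase, at M06-2X/def2-TZVP//B3LYP-D3(BJ)/def2-SVP. What does each partner pay to reach its shape at the saddle point? The electronic distortion energy of partner A at B3LYP-D3(BJ)/def2-SVP in the gas phase, 35.0 kcal/mol, and that of partner B, 35.0 kcal/mol, are about the same. The balance against the attraction between them can be written out: the 35.0 kcal/mol of electronic energy to distort partner A, the 35.0 kcal/mol of electronic energy to distort partner B and the electronic interaction energy of -30.0 kcal/mol between them add up to the barrier of 40.0 kcal/mol in electronic energy above the separated molecules at B3LYP-D3(BJ)/def2-SVP in the gas phase. The climb comes out as a 47.9 kcal/mol barrier in electronic energy above the separated molecules at M06-2X/def2-TZVP//B3LYP-D3(BJ)/def2-SVP in the gas phase. The blind forecast of 27.0 kcal/mol for the barrier in electronic energy above the separated molecules at M06-2X/def2-TZVP//B3LYP-D3(BJ)/def2-SVP in the gas phase lies 20.9 kcal/mol under the calculated value.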